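The question is how the step `[cH:8]1[cH:5][cH:6][n:10][n:4][cH:9]1.CC/[CH:1]=[CH:7]/C=O>>CC[C@H:1]1[C@@H:6]2[CH:5]=[CH:8][C@@H:9]([N:4]=[N:10]2)[C@@H:7]1C=O` runs from the two partners to the bridged adduct, and how high its barrier is.

The structures come first. In the six-membered ring, N4 and N10 are bonded to each other; C9 sits next to N4 and C6 next to N10. On the alkene, C7 carries the aldehyde group and C1 carries the ethyl group. Two bonds form, C6-C1 and C9-C7, and they join the ring carbons next to the nitrogens to the two alkene carbons. C1-C7 drops to a single bond, C8-C5 rises to a double bond, and N10-N4 rises to a double bond in a two-atom bridge.

As drawn, from left to right, this step is a Diels-Alder reaction of an azine with an alkene.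

The forecaster reasoned that the ring would have to give up its stabilisation at the transition state. It also thought that the alkene would be a weak electronic match for the ring, and both effects should push the barrier up. The forecaster argued that the aldehyde group would draw density from C7, mistaking that carbon for the electrophilic end of the alkene, which in this enal is the β carbon, C1. On that mistaken premise, C9 should approach C7 more tightly. The ethyl group was thought to hold C6-C1 slightly longer, so C9-C7 should form earlier. The forecaster judged that the loss of ring stabilisation would place the transition state centrally. The path should run through one transition state in a single stage.

For the energies, barriers are counted from the complex of the two partners; unless something else is named they are given in electronic energy, in the gas phase, at B3LYP-D3(BJ)/def2-SVP. In the same way, by bond order is meant the Wiberg bond order in the IAO basis, by charge the IAO charge.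

Take the atom pairs C6, C1 and C9, C7: at 3% of the stretch of the path in which the bonds change the electronic energy at B3LYP-D3(BJ)/def2-SVP in the gas phase is 12.5 kcal/mol above the complex of the two partners, with C6-C1 at 2.56 Å (bond order 0.07), C9-C7 at 2.69 Å (0.04).

Where does the transition state lie? The transition state comes at 54% of the stretch of the path in which the bonds change. On the position of this saddle point, the blind forecast that the transition state would be central holds: judged by how far the bond changes have come at the transition state, 46% on average (under 40% early, over 60% late), the transition state is central; the per cent of the stretch says where it lies on the way, which is another measure.

How high is the climb? The calculation gives a barrier of 29.5 kcal/mol in electronic energy above the complex of the two partners at ωB97M-V/def2-TZVP//B3LYP-D3(BJ)/def2-SVP in the gas phase, and beside it stands a barrier of 29.1 kcal/mol in electronic energy above the complex of the two partners at B3LYP-D3(BJ)/def2-SVP in the gas phase. The blind forecast of 26.0 kcal/mol for the barrier in electronic energy above the complex of the two partners at B3LYP-D3(BJ)/def2-SVP in the gas phase came out 3.1 kcal/mol too low.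

Do C6-C1 and C9-C7 change together or one after the other? C6-C1 is half changed at 52% of the stretch of the path in which the bonds change, and C9-C7 is half changed at 62% of that stretch. The blind forecast that C9-C7 would change before C6-C1 along the path has the numbers leaning against it: they put C6-C1 ahead, though not by enough on every measure for a firm call. Regarding the course of the path, the forecast that the path would run in one stage holds: along the path the bonds change in one stage.

On the descent, look again at C6-C1 and C9-C7: at 96% of the stretch of the path in which the bonds change the electronic energy at B3LYP-D3(BJ)/def2-SVP in the gas phase is 10.2 kcal/mol above the complex of the two partners, with C6-C1 at 1.61 Å (bond order 0.90), C9-C7 at 1.75 Å (0.83).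

At 96% of that stretch the path is not yet at its end: the energy there lies 7.7 kcal/mol above the minimum at the product end of the path. For the whole step the calculation finds a reaction energy in electronic energy between the minima at the two ends of the path at B3LYP-D3(BJ)/def2-SVP in the gas phase that comes to 2.5 kcal/mol. For steps of this kind the more reliable ωB97M-V/def2-TZVP puts the reaction energy about 6 kcal/mol lower than B3LYP-D3(BJ)/def2-SVP does, which would make it about -4 kcal/mol for this step. In electronic energy the step is therefore downhill, not uphill.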